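Notes on one step, to reread later. The reactant is `COc1cccc([C:3]2=[CH:7][CH2:9][CH:5]=[CH:6][CH2:1]2)c1`. The drawn ring has six carbons and a single substituent. That substituent is a methoxyphenyl group on C3, with the methoxy group meta to the bond that joins the two rings. C3 is double-bonded to C7, and C5 is double-bonded to C6. C1 and C9 are the two ring carbons that carry two hydrogens each, and they stand opposite each other, with C3 and C7 on one side and C5 and C6 on the other. C1 is bonded directly to C3, the carbon with the aryl group. C9 is bonded to C7 and C5, and each of those two carries just a hydrogen.

The step drawn here, read from left to right, is a loss of dihydrogen from a cyclohexa-1,4-diene to an arene.

The bonds to follow are few. C1-H1 and H9-C9 break, and H9-H1 forms: two bonds lost, one new one made, and both hydrogens leave the ring as one molecule. One convention for later: by bond order is meant the Wiberg bond order in the IAO basis. In that sense C9-C7, C9-C5, C3-C1 and C1-C6 go up in order, and C7-C3 and C6-C5 go down.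

What would one expect from the structures alone? The forecaster reasoned that C1 and C9 were both doubly allylic and electronically almost equivalent. It judged that the methoxyphenyl group would have only a weak influence on the neighbouring ring carbon. The forecaster expected that this group would tip the balance toward neither carbon-hydrogen bond. It concluded that C1-H1 and H9-C9 should stretch together as H9-H1 forms. The forecaster argued that two strong carbon-hydrogen bonds would have to break while a partly formed H9-H1 bond and incipient stabilisation of the ring compensated. It reasoned that the aryl group would give little extra stabilisation to the transition state specifically. The forecaster expected a transition state near the middle of the path because bond breaking should be advanced and the two hydrogens should be close while the ring would be only partly changed. It expected no intermediate and no hidden second event, and it reasoned that a single cyclic transition state should give a path in one stage.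

Now the calculation. Energies are given in electronic energy at B3LYP-D3(BJ)/def2-SVP in the gas phase, unless something else is named, and a barrier is counted from the minimum at the reactant end of the path.

Start on the climb, with the two carbon-hydrogen bonds and the contact between the two hydrogens as the things to look at: 25% into the stretch of the path in which the bonds change, the electronic energy at B3LYP-D3(BJ)/def2-SVP in the gas phase stands at 43.4 kcal/mol above the minimum at the reactant end of the path; H9-H1 is 1.19 Å long (bond order 0.25), H9-C9 is 1.40 Å long (0.62), C1-H1 is 1.39 Å long (0.63).

Where along the path is the saddle point, and how do the two breaking bonds stand there? The transition state lies at 35% of the stretch of the path in which the bonds change, and at the transition state, H9-C9 and C1-H1 are about equally far along. The blind forecast that the transition state would be central holds: judged by how far the bond changes have come, the transition state is central.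

How high is that point? The saddle point stands at a barrier of 46.2 kcal/mol in electronic energy above the minimum at the reactant end of the path at B3LYP-D3(BJ)/def2-SVP in the gas phase. Right beside it goes a barrier of 49.3 kcal/mol in electronic energy above the minimum at the reactant end of the path at ωB97M-V/def2-TZVP//B3LYP-D3(BJ)/def2-SVP in the gas phase. On the height of the climb, the blind forecast of 44.0 kcal/mol for the barrier in electronic energy above the minimum at the reactant end of the path at B3LYP-D3(BJ)/def2-SVP in the gas phase came out 2.2 kcal/mol too low.

Do the two breaking bonds keep pace over the whole stretch? Along the path H9-C9 and C1-H1 change together. As for the sequence, the blind forecast that the two bonds would change together along the path is left without a verdict here.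

Past the saddle point, the things to read are the same three distances and their bond orders: 94% into the stretch of the path in which the bonds change, the electronic energy at B3LYP-D3(BJ)/def2-SVP in the gas phase stands at 21.6 kcal/mol above the minimum at the reactant end of the path; H9-H1 is 0.77 Å long (bond order 0.93), H9-C9 is 2.10 Å long (0.05), C1-H1 is 2.08 Å long (0.05). The point at 94% of that stretch is not the path's end: its energy stands 24.5 kcal/mol above the minimum at the product end of the path. The calculation gives a -2.9 kcal/mol reaction energy in electronic energy between the minima at the two ends of the path at B3LYP-D3(BJ)/def2-SVP in the gas phase. The blind forecast that the path would run in one stage holds: along the path the bonds change in one stage.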